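In the azide `N#CC[N:2]=[N+:3]=[N-:7]` a chain of three nitrogens runs from N2 through N3 to N7. N2 carries the cyanomethyl group, a methylene carbon with the cyano group at its far end, and N7 carries no substituent. The alkene `[CH2:8]=[CH:4]C(C)(C)C` also has two different ends: C4 bears the tert-butyl group and one hydrogen, while C8 is a methylene end. Each reactant thus offers one substituted and one bare reacting atom, so the two molecules can meet in two ways.

On the substituted carbon at substituted nitrogen path, `N#CC[N:2]=[N+:3]=[N-:7].CC(C)(C)[CH:4]=[CH2:8]>>CC(C)(C)[C@H:4]1[N:2](CC#N)[N:3]=[N:7][CH2:8]1`, the bonds N2-C4 and N7-C8 form. On the substituted carbon at terminal nitrogen path, `N#CC[N:2]=[N+:3]=[N-:7].CC(C)(C)[CH:4]=[CH2:8]>>CC(C)(C)[C@H:4]1[N:7]=[N:3][N:2](CC#N)[CH2:8]1`, the partners are exchanged, and N2-C8 and N7-C4 form. On either path N2-N3 and C4-C8 each drop to a single bond. Each product holds a ring of five atoms, three nitrogens and two carbons. In `CC(C)(C)[C@@H:4]1[CH2:8][N:7]=[N:3][N:2]1CC#N` the carbon C4, with its tert-butyl group, is bonded to N2, and the two substituents stand on neighbouring ring atoms. In `CC(C)(C)[C@@H:4]1[CH2:8][N:2](CC#N)[N:3]=[N:7]1` the same carbon is bonded to the bare N7, and the cyanomethyl group on N2 stands beside the methylene carbon C8. At the transition state of each path the reacting atoms form a ring of five atoms.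

From these structures the forecaster reasoned that the cyano group would pull electron density out of the azide. It reasoned that the empty orbital of the azide would then be the important partner for the filled orbital of the alkene. The forecaster expected that empty orbital to be concentrated on N7. The filled orbital was thought to be largest at C8, and the forecaster argued that the tert-butyl group would shift density there. This pairing should join C8 to N7 and leave C4 to meet N2. Against this, a tert-butyl group beside the substituted nitrogen would bring two substituents into the same region of the forming ring. The forecaster judged that this penalty would be moderate, since the slender cyanomethyl group could rotate away. The forecaster expected that the substituted carbon at substituted nitrogen path would have the lower barrier.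

Unless something else is named, an energy here is an electronic energy at ωB97M-V/def2-TZVP on geometries from B3LYP-D3(BJ)/def2-SVP in the gas phase, and a barrier is counted from the separated molecules. The blind forecast that the substituted carbon at substituted nitrogen path would have the lower barrier does not hold: the barrier in electronic energy above the separated molecules at ωB97M-V/def2-TZVP//B3LYP-D3(BJ)/def2-SVP in the gas phase on the substituted carbon at substituted nitrogen path, 17.9 kcal/mol, and that on the substituted carbon at terminal nitrogen path, 18.6 kcal/mol, are about the same.

Each transition state can now be read through its forming bonds. By bond order is meant the Wiberg bond order in the IAO basis, at B3LYP-D3(BJ)/def2-SVP. N2-C4 has made 29% of its change in bond order at the transition state of the substituted carbon at substituted nitrogen path, and N7-C8 has made 41% of its change in bond order. The other saddle point has the partners exchanged: N2-C8 has made 31% of its change in bond order at the transition state of the substituted carbon at terminal nitrogen path, and N7-C4 has made 34% of its change in bond order.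

With both saddle points described, the barriers can be set side by side. The barrier in electronic energy above the separated molecules at ωB97M-V/def2-TZVP//B3LYP-D3(BJ)/def2-SVP in the gas phase of the substituted carbon at terminal nitrogen path and that of the substituted carbon at substituted nitrogen path lie 0.7 kcal/mol apart, which counts as about the same. The substituted carbon at substituted nitrogen path and the substituted carbon at terminal nitrogen path lie too close to name a winner.

How far along do the forming bonds stand as a pair? The mean share of their change in bond order that the two forming bonds have made at the transition state of the substituted carbon at substituted nitrogen path, 35%, and that at the transition state of the substituted carbon at terminal nitrogen path, 32%, are about the same. The transition state is early in both paths. The next question is the balance within each pair, and the synchronicity at the transition state of the substituted carbon at substituted nitrogen path, 0.83, is smaller than that at the transition state of the substituted carbon at terminal nitrogen path, 0.96.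

Each path ends in its own ring, and the reaction energy in electronic energy between the separate, relaxed molecules of the two sides at ωB97M-V/def2-TZVP//B3LYP-D3(BJ)/def2-SVP in the gas phase on the substituted carbon at terminal nitrogen path, -36.3 kcal/mol, is lower than that on the substituted carbon at substituted nitrogen path, -34.6 kcal/mol. One last pair of barriers remains: the barrier in electronic energy above the separated molecules at B3LYP-D3(BJ)/def2-SVP in the gas phase on the substituted carbon at substituted nitrogen path, 11.1 kcal/mol, and that on the substituted carbon at terminal nitrogen path, 11.8 kcal/mol, are about the same.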